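Looking at the two drawn molecules, the forecaster thought at once of a cycloaddition of a three-atom unit across a carbon-carbon double bond. Let us put the structures on the board before we go on with that reasoning. The whole step is `Fc1ccc([C:7]#[N+:8][O-:1])cc1.C/[CH:4]=[CH:9]/C=O>>C[C@H:4]1[O:1][N:8]=[C:7](c2ccc(F)cc2)[C@@H:9]1C=O`, and partner A is `[O-:1][N+:8]#[C:7]c1ccc(F)cc1`, which bears O1, C7 and N8, and partner B is `C/[CH:4]=[CH:9]/C=O`, which bears C4 and C9. In partner A the atoms C7, N8 and O1 stand in a row, with a formal positive charge on N8 and a formal negative charge on O1, and C7 carries the fluorinated aryl ring. In partner B, C4 carries the methyl group and C9 carries the aldehyde group. Two new bonds are drawn in the product: C7-C9 forms and O1-C4 forms. With them a ring of five atoms closes in the product, made of O1, N8, C7, C9 and C4.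

Now back to the forecaster. The forecaster reasoned that the aldehyde group would make the two forming bonds differ in timing. It expected the carbon-carbon bond to develop ahead of the carbon-oxygen bond, and it thought that the oxygen end would trail with a weaker interaction. For the geometry at the saddle point it therefore expected the carbon-carbon distance to be the shorter of the two and the carbon-oxygen distance to be the longer. On the barrier, the forecaster assumed that the extended form of the enal would leave the forming bonds undisturbed. The forecaster judged that the para fluorine would change little because of its remote place on the ring. From this it expected a barrier of the kind usual for this type of cycloaddition with an alkene bearing an aldehyde group. Finally, the forecaster argued that the forming bonds would still be long at the saddle point and that the reaction would release energy, so it expected the transition state to lie early.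

We turn to the calculation, and we take the geometry before anything else. The reacting atoms form a ring of five atoms at the saddle point, where the aldehyde carbonyl group is s-trans to the reacting carbon-carbon double bond. In the optimised structure we find C7-C9 at 2.24 Å at the transition state. On this carbon-carbon distance, the forecast of 2.20 Å for C7-C9 is 0.04 Å shorter than the calculated value and counts as a hit. The other end of the ring is the oxygen end, where the saddle point shows O1-C4 at 2.17 Å. The forecast of 2.50 Å for O1-C4 is 0.33 Å longer than the calculated value. The guess that the carbon-carbon distance would be the shorter of the two does not hold. For scale we write next to them the finished ring, which has C7-C9 at 1.52 Å at the product end of the path and O1-C4 at 1.46 Å.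

How high is the climb to this structure? A word on conventions before any energy goes on the board: the level is ωB97M-V/def2-TZVP//B3LYP-D3(BJ)/def2-SVP in the gas phase and the energies are given in electronic energy, unless something else is named; a barrier is counted from the complex of the two partners. The cost of bringing each molecule into shape can be looked at separately, and here the electronic distortion energy of partner A at B3LYP-D3(BJ)/def2-SVP in the gas phase, 20.4 kcal/mol, is larger than that of partner B, 5.9 kcal/mol. Against that cost stands an electronic interaction energy of -20.8 kcal/mol between the two distorted partners at the transition state at B3LYP-D3(BJ)/def2-SVP in the gas phase. For the step itself the calculation arrives at a barrier in electronic energy above the complex of the two partners at ωB97M-V/def2-TZVP//B3LYP-D3(BJ)/def2-SVP in the gas phase that comes to 17.6 kcal/mol. As to that height, the blind forecast of 13.5 kcal/mol for the barrier in electronic energy above the complex of the two partners at ωB97M-V/def2-TZVP//B3LYP-D3(BJ)/def2-SVP in the gas phase lies 4.1 kcal/mol under the calculated value. Beyond the saddle point the path ends in the ring, with a reaction energy in electronic energy between the minima at the two ends of the path at ωB97M-V/def2-TZVP//B3LYP-D3(BJ)/def2-SVP in the gas phase that comes to -39.0 kcal/mol.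

What remains is the question of where along the path the saddle point sits, and for that we need bond orders. In what we write now, by bond order is meant the Wiberg bond order in the IAO basis, by charge the IAO charge, at B3LYP-D3(BJ)/def2-SVP. For the two new bonds, the bond order of C7-C9 at the transition state, 0.28, and that of O1-C4, 0.28, are about the same. Measured against the product, on average the two forming bonds stand at 30% of their change in bond order at the transition state. Inside partner B the alkene bond reads as a C9-C4 bond order of 1.50, and inside partner A we find a C7-N8 bond order of 2.07. With respect to the position of the saddle point, the blind forecast that the transition state would be early holds: this is an early transition state.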